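`C[SiH:4](C)[O:5]/[CH:1]=[CH:6]\[CH:3]=[N:8]\c1ccc(Br)cc1>>C[SiH:4](C)[N:8](c1ccc(Br)cc1)/[CH:3]=[CH:6]\[CH:1]=[O:5]`

`C[SiH:4](C)[O:5]/[CH:1]=[CH:6]\[CH:3]=[N:8]\C1CC1>>C[SiH:4](C)[N:8](C1CC1)/[CH:3]=[CH:6]\[CH:1]=[O:5]`

As drawn, from left to right, either reaction is a 1,5-shift of a silyl group from oxygen to nitrogen.

The single change between the two structures is the group on N8: a benzene ring with bromine at the position opposite N8 in the 4-bromophenyl member, and a three-membered carbon ring in the cyclopropyl member. All other atoms are common to both reactants. A chain of three carbon atoms runs from C1 through C6 to C3. At one end of this chain, C1 carries O5, and O5 is bonded to a silicon atom, Si4, which bears two methyl groups and one hydrogen. At the other end, C3 is joined to N8 by a double bond. In both members the N8-Si4 bond forms and the O5-Si4 bond breaks, in the same step. Along the chain, C1-O5 rises to a double bond, C6-C1 drops to a single bond, C3-C6 rises to a double bond, and N8-C3 drops to a single bond. The varied group sits directly on N8, the atom at which the new bond to silicon forms, and it makes and breaks no bond of its own. In each product, N8 is bonded by single bonds to Si4, C3 and the varied group. The chain ends at C1 in an aldehyde group, whose oxygen is O5, and silicon keeps its two methyl groups and its hydrogen.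

Two barriers that lie 1.0 kcal/mol or less apart count as too close to call; both media use one set of geometries, optimised in the gas phase; for either member a barrier is the height above the reactant at its lowest located minimum; the barriers are given in electronic energy, all of them at B3LYP-D3(BJ)/def2-SVP.

In the gas phase one finds a barrier of 7.7 kcal/mol for the 4-bromophenyl member and of 6.0 kcal/mol for the cyclopropyl member; the gap is 1.7 kcal/mol, and the lower barrier is the cyclopropyl member's.

The 4-bromophenyl member's barrier stands at 6.4 kcal/mol and the cyclopropyl member's at 7.3 kcal/mol in a conductor-like polarizable continuum model of acetonitrile, a gap of 0.9 kcal/mol: too close to call.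

Going from the gas phase to the conductor-like model of acetonitrile, the barrier of the 4-bromophenyl member moves by -1.3 kcal/mol, that of the cyclopropyl member by +1.3 kcal/mol; the gap between the two, counted as the cyclopropyl member's barrier less the 4-bromophenyl member's, changes from -1.7 kcal/mol to +0.9 kcal/mol, by 2.6 kcal/mol.

With 64 pairs of 57 reactions of this class counted, the median size of a barrier's move is 1.1 kcal/mol, that of a gap's move 1.6 kcal/mol; 2.4 kcal/mol or less is the move of eight gaps in ten; where the gap is called in the gas phase, in 38 pairs, the order holds in the conductor-like model of acetonitrile in 30, turns in none and is too close to call in 8; this pair is one of those counted.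

For a further pair of this class, the gap in the gas phase carries over to the conductor-like model of acetonitrile as it is, within 2.4 kcal/mol in eight cases of ten; the barriers themselves move no further in this class: 1.1 kcal/mol in the median against 1.6 kcal/mol; how true the continuum model is lies outside these numbers.

For this pair the gap's move is 2.6 kcal/mol: beyond the 2.4 kcal/mol that covers eight cases of ten; and the order that is called in the gas phase cannot be called in the conductor-like model of acetonitrile.

How often such an estimate holds was counted on some computed cases of the class; for further cases it may hold less often.

On the same geometries the more reliable ωB97M-V/def2-TZVP gives gas-phase barriers of 6.8 kcal/mol for the 4-bromophenyl member and 8.0 kcal/mol for the cyclopropyl member. By those values the 4-bromophenyl member has the lower barrier, the reverse of the order found above. In acetonitrile, by the same solvent shifts as above, they become 5.5 kcal/mol for the 4-bromophenyl member and 9.3 kcal/mol for the cyclopropyl member, so there the 4-bromophenyl member has the lower barrier.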